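`C[C:5](C)=[C:7]=O.c1csc([C:8]#[CH:3])c1>>C[C:5]1(C)[C:7](=O)[C:8](c2cccs2)=[CH:3]1`

`C[C:5](C)=[C:7]=O.FC(F)[C:8]#[CH:3]>>C[C:5]1(C)[C:7](=O)[C:8](C(F)F)=[CH:3]1`

The pair shown is made of two reactions of a single class: each time, from left to right as drawn, a [2+2] cycloaddition of a ketene with an alkyne to a cyclobutenone.

Same in both reactions: the left-hand side holds two molecules, and one of them is the same ketene each time, with two methyl groups on C5 and the oxygen on C7. The other is a terminal alkyne, with its triple bond between C8 and C3 and the hydrogen on C3. The right-hand side of each reaction is one molecule, a cyclobutenone. Two new bonds stand there that the left-hand side lacks: C5-C3 forms and C7-C8 forms. They close a four-membered ring of C5, C7, C8 and C3. C5-C7, a double bond on the left, is a single bond on the right, and C8-C3, a triple bond on the left, is a double bond in the ring. C7 is now the ring's carbonyl carbon. The one changed group is the substituent on C8. In the 2-thienyl member it is a five-membered sulfur ring, attached through the carbon next to sulfur; in the difluoromethyl member it is a carbon bearing two fluorines and a hydrogen. On both sides that group sits directly on C8, an atom whose bonds change: on the left at the alkyne carbon, on the right at the ring carbon bonded to C7 and C3.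

Reactants and products keep the structures optimised at B3LYP-D3(BJ)/def2-SVP, where their harmonic frequencies are computed as well; right-hand side less left-hand side, taken between the separate, relaxed molecules of the two sides: that is either member's reaction energy; only the kind of energy changes; level and medium stay B3LYP-D3(BJ)/def2-SVP and the gas phase; lower means more negative or less positive, and a lower member is named only where the two differ by more than 1.0 kcal/mol; in the free energies the temperature is 298.15 K and each molecule is an ideal gas at 1 atm; two molecules end as one in both reactions: translation and rotation are given up for vibration, a loss of entropy that the free energy counts and the electronic energy does not.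

The 2-thienyl member's reaction energy in electronic energy amounts to -47.6 kcal/mol, the difluoromethyl member's to -48.4 kcal/mol; neither is named as the lower, since 0.8 kcal/mol is too close to call.

Taken in free energy, the reaction energy is -30.8 kcal/mol in the 2-thienyl member's case and -32.1 kcal/mol in the difluoromethyl member's: the difluoromethyl member is lower in reaction energy by 1.3 kcal/mol.

The difference, the difluoromethyl member's reaction energy less the 2-thienyl member's, is what a formal exchange would cost or give: the difluoromethyl member's reaction forwards together with the 2-thienyl member's backwards.

The 2-thienyl member's reaction energy shifts by +16.8 kcal/mol between electronic energy and free energy; the difluoromethyl member's shifts by +16.3 kcal/mol; that takes the difference from -0.8 kcal/mol to -1.3 kcal/mol: a change of 0.5 kcal/mol.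

For this class the count runs over 83 pairs, which draw on 74 reactions: by size, reaction energies shift by 15.9 kcal/mol in the median and differences change by 0.7 kcal/mol; eight in ten differences change by no more than 1.4 kcal/mol; ranking is possible in electronic energy for 77 pairs: in free energy the ranking comes out the same in 70, opposite in none, too close to call in 7; this pair is one of the pairs counted for the class.

Given a further pair from this class, take the difference in free energy to be its value in electronic energy: within 1.4 kcal/mol of that value eight times out of ten; the lower member stays the lower in 70 of 77 pairs that can be ranked; for a single reaction energy the median shift is 15.9 kcal/mol: at least twice a difference's 0.7 kcal/mol; the counts compare one setting with the other and give no verdict on the harmonic treatment.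

The rule, applied to this pair, misses by 0.5 kcal/mol, within the 1.4 kcal/mol allowed; in electronic energy no lower member can be named, while in free energy the difluoromethyl member lies lower.

How often such an estimate holds was counted on some computed cases of the class; for further cases it may hold less often.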